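The forecaster reasoned from `N[C:3](=O)[CH:5](N)[CH2:6][CH:4]=O>>N[C:3](=O)[CH2:6][CH:5](N)[CH:4]=O` that two carbon groups trade places between C5 and C6. Let us stand at the board and read the drawing slowly. C3, the amide carbon, sits on C5 in the reactant and on C6 in the product. C4, the aldehyde carbon, sits on C6 in the reactant and on C5 in the product. So C5-C3 breaks and C6-C4 breaks, while C5-C4 forms and C6-C3 forms. The amino group stays on C5, both carbonyl groups ride along intact, and no bond to hydrogen, nitrogen or oxygen changes. Four carbon atoms carry the whole event.

The forecaster reasoned that two strong carbon-carbon bonds must be stretched at once. The forecaster judged the orbital topology of such a swap to be unfavourable. It thought the carbonyl carbons could soften the penalty only somewhat. The forecaster concluded that the step should be intrinsically difficult. It guessed a definite figure for the barrier. The forecaster expected a central transition state because reactant and product should lie close in energy and the motion should be symmetric in nature. It expected C6-C3 and C6-C4 to be of nearly equal length at that point, both in the range of half-formed carbon-carbon bonds. The forecaster expected the forming C6-C3 to be marginally longer than the breaking C6-C4 since the product should be slightly uphill, but that reasoning is mistaken: by Hammond's postulate an uphill step favours a later transition state, with a shorter forming bond.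

Now we turn to the calculation, and we fix our terms at the top of the board: the level is ωB97M-V/def2-TZVP//B3LYP-D3(BJ)/def2-SVP in the gas phase and the energies are given in electronic energy, unless something else is named; a barrier is counted from the minimum at the reactant end of the path. How high is the pass? The calculation gives a 99.5 kcal/mol barrier in electronic energy above the minimum at the reactant end of the path at ωB97M-V/def2-TZVP//B3LYP-D3(BJ)/def2-SVP in the gas phase. The blind forecast of 62.0 kcal/mol for the barrier in electronic energy above the minimum at the reactant end of the path at ωB97M-V/def2-TZVP//B3LYP-D3(BJ)/def2-SVP in the gas phase was 37.5 kcal/mol too low. For the balance of the step we write down a reaction energy of 0.8 kcal/mol in electronic energy between the minima at the two ends of the path at ωB97M-V/def2-TZVP//B3LYP-D3(BJ)/def2-SVP in the gas phase. The motion across the pass carries a single imaginary frequency of 868i cm-1.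

We take the bonds at C6 next. The product end of the path has a C6-C3 distance of 1.54 Å at the product end of the path, and the optimised transition state has a C6-C3 distance of 1.98 Å at the transition state. The forecast of 2.12 Å for C6-C3 was 0.14 Å too long, which counts as a hit. Its partner at the same carbon starts from a C6-C4 distance of 1.51 Å at the reactant end of the path, and the transition state has a C6-C4 distance of 1.55 Å at the transition state. The forecast of 2.08 Å for C6-C4 was 0.53 Å too long. Over at C5 the structure shows a C5-C4 distance of 1.62 Å and a C5-C3 distance of 2.06 Å.

For the bonds we need one more convention: by bond order is meant the Wiberg bond order in the IAO basis, by charge the IAO charge, at B3LYP-D3(BJ)/def2-SVP. Across the pair that forms, the bond order of C6-C3 at the transition state, 0.37, is smaller than that of C5-C4, 0.72. Across the pair that breaks, the bond order of C6-C4 at the transition state, 0.84, is larger than that of C5-C3, 0.30. At the aldehyde carbon we write C4 with a charge of 0.27 e at the reactant end of the path beside C4 with a charge of 0.17 e at the transition state. At the amide carbon we write C3 with a charge of 0.42 e at the reactant end of the path beside C3 with a charge of 0.46 e at the transition state.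

How far has each bond come from where it started? C5-C4 has made 75% of its change in bond order, and C6-C3 has made 39% of its change in bond order. On the breaking side, C5-C3 has made 68% of its change in bond order, and C6-C4 has made 17% of its change in bond order. Now the path as a whole: along the path the bonds change in one stage. Where on that path does the transition state stand? The four forming and breaking bonds have made 49% of their change in bond order on average at the transition state. The blind forecast that the transition state would be central holds: the transition state is central.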